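`CC(C)[C:3](=[O:5])[CH:9]=[C:4]=[O:6].[CH:2]#[CH:8]>>CC(C)[c:3]1[o:5][cH:2][cH:8][c:4](=[O:6])[cH:9]1`

`CC(=O)OC[C:3](=[O:5])[CH:9]=[C:4]=[O:6].[CH:2]#[CH:8]>>CC(=O)OC[c:3]1[o:5][cH:2][cH:8][c:4](=[O:6])[cH:9]1`

Taken from left to right as drawn, each of the two reactions is a [4+2] cycloaddition of an alpha-oxoketene with an alkyne to a 4H-pyran-4-one.

The single change between the two reactions is the group on C3: an isopropyl group in the isopropyl member, an acetoxymethyl group in the acetoxymethyl member. The left-hand side of each reaction holds two molecules, the alpha-oxoketene and the alkyne. In the alpha-oxoketene, C3 carries the group and the carbonyl oxygen O5, and it is joined through C9 to the ketene carbon C4, which bears O6. The alkyne consists of C2 and C8. The right-hand side holds one molecule, with a six-membered ring of C3, O5, C2, C8, C4 and C9, and with O6 as a carbonyl oxygen on C4. Two bonds form, O5-C2 and C4-C8, and they close the ring. Every pair of atoms bonded on the left remains bonded on the right. C3-O5 drops to a single bond, and C9-C4 drops to a single bond. C3-C9 rises to a double bond. C2-C8 is a triple bond on the left and a double bond on the right. On both sides the changed group stands directly on C3, an atom whose bonds change. The isopropyl group is attached through its central carbon, the acetoxymethyl group through its methylene carbon, and the ester oxygen and acetyl unit of the acetoxymethyl group stand further off.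

At neither level is a structure relaxed again: reactants and products stand as optimised at B3LYP-D3(BJ)/def2-SVP; what is compared throughout is the electronic reaction energy in the gas phase; lower means more negative or less positive, and a lower member is named only where the two differ by more than 1.0 kcal/mol; both reaction energies are defined alike: the difference between the separate, relaxed molecules of the two sides, with the left-hand side subtracted.

The reaction energies at M06-2X/def2-TZVP are -58.5 kcal/mol (the isopropyl member) and -56.9 kcal/mol (the acetoxymethyl member); the difference comes to 1.6 kcal/mol, and the lower value belongs to the isopropyl member.

For the reaction energy at ωB97M-V/def2-TZVP the calculation returns -58.6 kcal/mol for the isopropyl member and -56.4 kcal/mol for the acetoxymethyl member; the two differ by 2.2 kcal/mol, with the isopropyl member the lower.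

The difference, the acetoxymethyl member's reaction energy less the isopropyl member's, is itself a reaction energy: that of a formal exchange, the acetoxymethyl member's reaction run forwards and the isopropyl member's run backwards.

The step from M06-2X/def2-TZVP to ωB97M-V/def2-TZVP changes the reaction energy of the isopropyl member by -0.1 kcal/mol and that of the acetoxymethyl member by +0.5 kcal/mol; the difference was +1.6 kcal/mol and becomes +2.2 kcal/mol: a change of 0.6 kcal/mol.

For this class the count runs over 335 pairs, which draw on 231 reactions: a pair's difference changes by a median of 0.3 kcal/mol, against 0.5 kcal/mol for a reaction energy alone, both as sizes; in eight pairs out of ten the change is 0.6 kcal/mol or less; 215 pairs can be ranked at M06-2X/def2-TZVP, and at ωB97M-V/def2-TZVP the ranking is unchanged in 203, reversed in none and lost, as too close, in 12; the pairs counted for the class include this pair.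

In the case of one more pair from this class, take the difference as it stands at M06-2X/def2-TZVP and use that value at ωB97M-V/def2-TZVP: eight pairs out of ten stay within 0.6 kcal/mol; the ranking is kept in 203 of 215 ranked pairs; one reaction energy alone shifts by 0.5 kcal/mol in the median, more than the 0.3 kcal/mol of a difference but short of double; the accuracy of either level is not what these counts test.

This pair: a change of 0.6 kcal/mol in the difference, within the 0.6 kcal/mol that covers eight pairs in ten; the isopropyl member stays the lower member, at M06-2X/def2-TZVP and at ωB97M-V/def2-TZVP.

How often such an estimate holds was counted on some computed cases of the class; for further cases it may hold less often.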